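`CC[CH:1]=[N+:8]=[N-:5].C1CC[C:9](=[S:3])CC1`

The ring of reacting atoms has five members, C1, N8, N5, C9 and S3, and it is assembled in the step `CC[CH:1]=[N+:8]=[N-:5].C1CC[C:9](=[S:3])CC1>>CC[C@@H:1]1[N:8]=[N:5][C:9]2(CCCCC2)[S:3]1`. As drawn, from left to right, this step is a 1,3-dipolar cycloaddition of a diazo compound to a thiocarbonyl group. On the left, C1 carries an ethyl group and one hydrogen and is doubly bonded to N8, which is doubly bonded in turn to N5, the terminal nitrogen. The other molecule contributes C9 and S3: C9 is a member of a six-membered carbon ring and is doubly bonded to S3. On the right, C1-S3 forms and N5-C9 forms, so the five atoms close into one ring. C1-N8 drops to a single bond, and S3-C9 drops to a single bond. C9 now belongs to both rings.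

Three questions stand open for the one saddle point between these two ends. How high is the barrier? From which starting point is it counted, and how much does that choice move the number? What becomes of the number when the energy is taken at another level on the same geometries?

Here the level is ωB97M-V/def2-TZVP//B3LYP-D3(BJ)/def2-SVP in the gas phase, energies are told in electronic energy and a barrier is measured from the separated molecules, save where something else is named. For this saddle point, the calculation gives a barrier of 7.1 kcal/mol at ωB97M-V/def2-TZVP//B3LYP-D3(BJ)/def2-SVP in the gas phase, in electronic energy, above the separated molecules. The two partners also form a complex, a minimum at the reactant end of the path, and this minimum is a second starting point. The same saddle point then carries a barrier of 8.0 kcal/mol at ωB97M-V/def2-TZVP//B3LYP-D3(BJ)/def2-SVP in the gas phase, in electronic energy, above the complex of the two partners. The gap between the two zeros can also be read at the level of the geometries. Counted from the complex of the two partners the barrier in electronic energy at B3LYP-D3(BJ)/def2-SVP in the gas phase is 2.9 kcal/mol higher than counted from the separated molecules. The depth of the complex is no sharp number here: in a double-zeta basis close partners borrow each other's basis functions, and that lowers both the complex and the transition state by a few kcal/mol against the separated molecules.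

Now the level of theory, with the geometries held fixed. Level after level on the same structures (the saddle point and the minima on both sides, from B3LYP-D3(BJ)/def2-SVP), the barrier in electronic energy above the separated molecules in the gas phase reads 4.1 kcal/mol at B3LYP-D3(BJ)/def2-SVP, 6.2 kcal/mol at M06-2X/6-311+G(d,p), 8.2 kcal/mol at M06-2X/def2-TZVP, 7.5 kcal/mol at ωB97X-D/def2-SVP and 7.1 kcal/mol at ωB97M-V/def2-TZVP. Three comparisons come next. In the first comparison, from B3LYP-D3(BJ)/def2-SVP to M06-2X/6-311+G(d,p)//B3LYP-D3(BJ)/def2-SVP the barrier, counted from the separated molecules, rises by 2.1 kcal/mol; both barriers are in electronic energy in the gas phase. In the second, from B3LYP-D3(BJ)/def2-SVP to M06-2X/def2-TZVP//B3LYP-D3(BJ)/def2-SVP the barrier, counted from the separated molecules, rises by 4.1 kcal/mol; both barriers are in electronic energy in the gas phase. In the third, from B3LYP-D3(BJ)/def2-SVP to ωB97X-D/def2-SVP//B3LYP-D3(BJ)/def2-SVP the barrier, counted from the separated molecules, rises by 3.4 kcal/mol; both barriers are in electronic energy in the gas phase.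

Where does the step lead once the ring has closed? The path has a reaction energy of -25.3 kcal/mol at B3LYP-D3(BJ)/def2-SVP in the gas phase, in electronic energy, between the minima at the two ends of the path. The step has a reaction energy of -33.2 kcal/mol at ωB97M-V/def2-TZVP//B3LYP-D3(BJ)/def2-SVP in the gas phase, in electronic energy, between the minima at the two ends of the path.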